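Start with the bonds, labelled on `Br[C:7]#[N+:1][O-:5]` and `c1coc([C:2]2=[CH:4]CCC2)c1`. C7 and O5, the two ends of the chain C7-N1-O5, each have to take a new bond to one carbon of the C2-C4 double bond. As drawn, C2-C4 drops to a single bond, and C7-N1 goes from a triple bond to a double bond. No atom leaves either molecule. Bromine is bonded to C7 and stays there. The double bond is part of a five-membered carbon ring: C2 bears a furan ring, C4 bears one hydrogen, and the other three ring atoms are methylene groups.

The two alkene carbons differ, and there are two ways to pair them with the two ends of the chain. On path 1, C7-C4 and O5-C2 form, giving `Br[C:7]1=[N:1][O:5][C@:2]2(c3ccco3)CCC[C@H:4]12`, with oxygen on the carbon that bears the furan ring. On path 2, C7-C2 and O5-C4 form, giving `Br[C:7]1=[N:1][O:5][C@@H:4]2CCC[C@:2]12c1ccco1`, with C7 on the carbon that bears the furan ring. Either way a new ring of five atoms closes: C7, N1, O5, C2 and C4.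

One yardstick for what comes next: the bond orders are of Wiberg's kind, in the IAO basis, at B3LYP-D3(BJ)/def2-SVP. Now the open questions. How far have the two new bonds come at each transition state? Do they move evenly, as a synchronicity would tell? How high is each barrier, and how do the two products compare in energy?

Take the pairing of C7 with C4 and O5 with C2. The optimised structure has C7-C4 at 2.25 Å and O5-C2 at 2.66 Å at the transition state of path 1. On average the two forming bonds stand at 19% of their change in bond order. The evenness of the two comes out as a synchronicity of 0.68 at the transition state of path 1.

Now the other pairing, C7 with C2 and O5 with C4. Here the optimised structure has C7-C2 at 2.31 Å and O5-C4 at 2.32 Å at the transition state of path 2. On average the two forming bonds stand at 24% of their change in bond order. The evenness of these two comes out as a synchronicity of 0.98 at the transition state of path 2.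

With both structures in hand, the heights come next. What follows is electronic energy at ωB97M-V/def2-TZVP on geometries from B3LYP-D3(BJ)/def2-SVP in the gas phase, with each barrier counted from the separated molecules, wherever nothing else is named. Both paths leave from the same two molecules. For the gap between the two pairings, going from path 2 to path 1 lowers the barrier in electronic energy above the separated molecules at ωB97M-V/def2-TZVP//B3LYP-D3(BJ)/def2-SVP in the gas phase by 1.3 kcal/mol, from 9.8 kcal/mol to 8.5 kcal/mol. On that gap, path 1 is favoured over path 2, of the paths computed.

What separates the two transition states? Start with the evenness of the bond making. The synchronicity at the transition state of path 2, 0.98, is larger than that at the transition state of path 1, 0.68. At the transition state of path 2, C7-C2 and O5-C4 are about equally far along. Next comes the overall progress of the new bonds. The mean share of their change in bond order that the two forming bonds have made at the transition state of path 2, 24%, and that at the transition state of path 1, 19%, are about the same. As for where each saddle point stands on its way from the starting molecules to the product, the transition state is early in both paths.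

Then the products. Both are fused ring systems with the same atoms, and they differ in which alkene carbon ended up bonded to oxygen. The reaction energy in electronic energy between the separate, relaxed molecules of the two sides at ωB97M-V/def2-TZVP//B3LYP-D3(BJ)/def2-SVP in the gas phase on path 1, -58.8 kcal/mol, is lower than that on path 2, -57.6 kcal/mol.

One last look goes to the level used for the geometries, which comes with its own pair of barriers. The barrier in electronic energy above the separated molecules at B3LYP-D3(BJ)/def2-SVP in the gas phase on path 2, 5.1 kcal/mol, is higher than that on path 1, 2.6 kcal/mol.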